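What happens when these two molecules meet, and how high is the climb: `C=C/[CH:1]=[N+:8](/C)[CH2-:2].C/[CH:6]=[CH:3]\CC#N>>C=C[C@H:1]1[N:8](C)[CH2:2][C@@H:3](CC#N)[C@H:6]1C`?

On seeing these structures, the forecaster thought the ylide would be high in energy and very reactive, with only a vinyl group on C1 for delocalization. Let us look at what is drawn. As drawn, from left to right, this step is a 1,3-dipolar cycloaddition of an azomethine ylide to an alkene. Partner A is `C=C/[CH:1]=[N+:8](\[CH2-:2])C`, which bears C1, C2 and N8, and partner B is `C/[CH:6]=[CH:3]\CC#N`, which bears C3 and C6. C1 carries the vinyl group, C2 is a bare methylene end, C6 carries a methyl group and C3 carries a cyanomethyl group. In the product, C1-C6 and C2-C3 are new bonds, and the ring they close holds five atoms.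

Now follow the forecast step by step. The forecaster reasoned that the alkene would be electronically ordinary, because neither substituent would conjugate with the double bond. It reasoned that substituents on both alkene carbons would raise the barrier above that of a bare ylide with an unsubstituted alkene. The forecaster expected the two forming bonds to be unequal. The forecaster reasoned that C2 would carry the greater negative charge and meet the lesser hindrance. It reasoned that C1 would share its charge with the vinyl group and would have to approach the methyl-bearing C6. The forecaster expected C2-C3 to be the shorter bond, and C1-C6 should be the longer one. It reasoned that turning two pi systems into two sigma bonds would be strongly exothermic, and that the transition state should therefore come early.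

Now we can turn to the calculation, beginning with the energy. Unless something else is named, an energy here is an electronic energy at ωB97M-V/def2-TZVP on geometries from B3LYP-D3(BJ)/def2-SVP in the gas phase and a barrier is counted from the separated molecules. One starting point is the pair already in contact, and from there the calculation finds a barrier that comes to 6.9 kcal/mol in electronic energy above the complex of the two partners at ωB97M-V/def2-TZVP//B3LYP-D3(BJ)/def2-SVP in the gas phase. From the other starting point we get a barrier that comes to 0.3 kcal/mol in electronic energy above the separated molecules at ωB97M-V/def2-TZVP//B3LYP-D3(BJ)/def2-SVP in the gas phase. The blind forecast of 13.5 kcal/mol for the barrier in electronic energy above the separated molecules at ωB97M-V/def2-TZVP//B3LYP-D3(BJ)/def2-SVP in the gas phase lies 13.2 kcal/mol over the calculated value. The step as a whole comes with a -68.9 kcal/mol reaction energy in electronic energy between the separate, relaxed molecules of the two sides at ωB97M-V/def2-TZVP//B3LYP-D3(BJ)/def2-SVP in the gas phase.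

Next, consider the saddle point itself. It has a single imaginary frequency of 329i cm-1, and along the path the bonds change in one stage. Its geometry places C1-C6 at 2.55 Å at the transition state. The forecast of 2.42 Å for C1-C6 is 0.13 Å shorter than the calculated value and counts as a hit. The same structure has C2-C3 at 2.32 Å. The forecast of 2.22 Å for C2-C3 is 0.10 Å shorter than the calculated value and counts as a hit. For scale, the path ends with C1-C6 at 1.57 Å at the product end of the path and C2-C3 at 1.56 Å.

Reaching the saddle point has its price: the electronic distortion energy of partner A at B3LYP-D3(BJ)/def2-SVP in the gas phase, 8.3 kcal/mol, and that of partner B, 8.1 kcal/mol, are about the same. Against that cost stands an electronic interaction energy of -19.6 kcal/mol between the two distorted partners at the transition state at B3LYP-D3(BJ)/def2-SVP in the gas phase.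

Finally, you will want to know how far the bonds have come. Charges are IAO charges and bond orders are Wiberg bond orders in the IAO basis, at B3LYP-D3(BJ)/def2-SVP. The new bonds appear with C1-C6 with a bond order of 0.24 at the transition state and C2-C3 with a bond order of 0.32. Within the partners, the optimised structure has C1-N8 with a bond order of 1.26, C6-C3 with a bond order of 1.58 and N8-C2 with a bond order of 1.30. Partner A has given up 0.14 e of charge at the transition state, and partner B has taken up 0.14 e of charge at the transition state. C1-C6 has made 23% of its change in bond order at the transition state, and C2-C3 has made 31% of its change in bond order. The two forming bonds have made 27% of their change in bond order on average. The blind forecast that the transition state would be early holds: the saddle point is early.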